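The question is which bonds change in this step, and what stands at its reacting atoms? In `C[C:1]([CH3:9])=[CH:2][CH-:3][N+:10]#[C:8]C1OCCO1>>C[C:1](=[CH2:9])/[CH:2]=[CH:3]\[N:10]=[CH:8]\C1OCCO1`, C1 bears two methyl groups, one of them C9, and C8 bears a saturated five-membered ring with two oxygen atoms, joined through the ring carbon between those oxygens. As drawn, from left to right, this step is a [1,6] shift of hydrogen from a methyl group, cis to the dipole on the far carbon of the vinyl group, to the nitrile carbon of a C-vinyl nitrile ylide, giving a 2-azatriene. The reactant has a formal negative charge on C3 and a formal positive charge on N10, which shares a triple bond with C8. H9 is one of the three hydrogens on C9, and C8 carries no hydrogen. In the step, H9 passes from C9 to C8: the H9-C9 bond breaks and the H9-C8 bond forms. C9-C1 rises to a double bond, C2-C3 rises to a double bond and C1-C2 drops to a single bond, while the triple bond at N10 becomes a double bond. The product carries no formal charge, and C9 is a methylene end with two hydrogens. Across C2-C3 the product has C1 and N10 cis, and across the double bond at N10 it has H9 cis to C3. Every structure stays as optimised in the gas phase; a solvent model changes the energy alone; barriers are heights above the reactant at its lowest located minimum; barriers are told in electronic energy, at B3LYP-D3(BJ)/def2-SVP. From the gas phase to a conductor-like polarizable continuum model of acetonitrile this step's barrier goes from 13.6 kcal/mol to 14.3 kcal/mol, a shift of +0.7 kcal/mol with the change of medium. Looking at all 166 counted steps of this class, the median shift of the barrier is +1.2 kcal/mol; eight of ten lie between +0.8 kcal/mol and +1.5 kcal/mol; this step is one of the counted; it lies below that span. Turning to a further step of this class, the class's rule gives that step's barrier in the conductor-like model of acetonitrile as the one in the gas phase plus 1.2 kcal/mol, plus or minus 0.4 kcal/mol, the span's greatest distance from the median; the margin tells how well the one medium's barrier can stand in for the other's, nothing on the continuum model's accuracy. Carried out on this step, the rule gives 13.6 kcal/mol plus 1.2 kcal/mol, that is 14.8 kcal/mol; the barrier computed in the conductor-like model of acetonitrile is 14.3 kcal/mol; the two lie 0.5 kcal/mol apart, outside the margin; had nothing been added, 0.7 kcal/mol would lie between the two.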